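Which groups stand on the reacting atoms of `c1ccccc1C(c1ccccc1)(c1ccccc1)SC(C)([C@H](N)[C:3]([O-:1])=O)C.[CH3:8][Cl:5]>>c1c(C(c2ccccc2)(SC(C)(C)[C@@H]([C:3]([O:1][CH3:8])=O)N)c2ccccc2)cccc1.[Cl-:5]`? O1 is the charged oxygen of the carboxylate group, and it is bonded to C3, which carries a second oxygen through a double bond. The carbon next to C3 bears an amino group and joins a carbon with two methyl groups and a sulfur. That sulfur carries a carbon with three phenyl rings. On the other side, C8 is a methyl carbon bonded to Cl5.

The step is a halide displacement at carbon by a carboxylate.

What has to change? The bond O1-C8 forms, and the bond C8-Cl5 breaks. The product side shows a methyl ester and a chloride ion.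

How high might the barrier be from the structures alone? The forecaster reasoned that the carboxylate should be a poor nucleophile, since its charge would be shared over two oxygens. It argued that much of that sharing would have to be given up in the new O1-C8 bond. The forecaster judged that the barrier should take a middle value between those of chloride exchange and carboxylate exchange, lowered for an exothermic step. The forecaster expected a long O1-C8 bond at the saddle point. It reasoned that the chloride should be only partly departed there.

How long are the two bonds at the transition state? The saddle point shows lengths of 2.00 Å for O1-C8 and 2.26 Å for C8-Cl5 at the saddle. The angle at C8 has O1-C8-Cl5 at 176° at the saddle. Beside these stand C8-Cl5 measuring 1.81 Å at the reactant end and O1-C8 measuring 1.45 Å at the product end of the path. The blind forecast of 1.97 Å for O1-C8 in the transition state ended up 0.03 Å too short. On the leaving side, the guess of 2.12 Å for C8-Cl5 came out 0.14 Å too short.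

Bond orders (Wiberg) and charges were taken from GFN2-xTB. The saddle point has O1-C8 with a bond order of 0.36 in the transition structure and C8-Cl5 with a bond order of 0.51. Beside them stands C3-O1 with a bond order of 1.40.

Between the two partners, which one gives electrons? The substrate has given up charge at the transition state, and the chloromethane has taken up charge at the saddle point.

Now the height of the step. Counting starts at the complex of both partners, with gas-phase electronic energy, unless said otherwise. The neural network potential OrbMol v2 supplied the energies and geometries. The calculation arrives at a barrier that comes to 16.9 kcal/mol. The blind forecast of 20.0 kcal/mol for the barrier was 3.1 kcal/mol too high. A single initial conformer stands behind the barrier. The potential aims to copy ωB97M-V with def2-TZVPD.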